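`CO[C:8]([CH:7]=[CH2:5])=[CH2:3].C[C:6](C=O)=[CH2:4]`

Six atoms make up the ring in which the bonds change at the saddle point of this step: C3, C8, C7, C5, C4 and C6, as labelled in `CO[C:8]([CH:7]=[CH2:5])=[CH2:3].C[C:6](C=O)=[CH2:4]>>CO[C:8]1=[CH:7][CH2:5][CH2:4][C@@:6](C)(C=O)[CH2:3]1`. As drawn, from left to right, this step is a Diels-Alder reaction.

The molecule on the left, `CO[C:8]([CH:7]=[CH2:5])=[CH2:3]`, carries a methoxy group on C8 and has methylene ends at C3 and C5. The other reactant, `C[C:6](C=O)=[CH2:4]`, holds a methyl group and a formyl group on C6 and has a methylene end at C4. Reading the two sides of the equation against each other, C5-C4 forms and C3-C6 forms; these are the two new bonds of the step. C5-C7 drops to a single bond, C8-C3 drops to a single bond and C4-C6 drops to a single bond, while C7-C8 rises to a double bond. The product, `CO[C:8]1=[CH:7][CH2:5][CH2:4][C@@:6](C)(C=O)[CH2:3]1`, is drawn with a six-membered ring in which C6 bears the methyl and the formyl group and C8 keeps the methoxy group. The shape of the transition state is endo, the reference group being formyl, and s-cis.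

The saddle point and the minima on both sides were optimised at B3LYP-D3(BJ)/def2-SVP in the gas phase. Two further levels, B3LYP-D3(BJ)/def2-TZVP and M06-2X/6-311+G(d,p), enter as single points on those geometries. What does each of them do to the barrier of this step? How high does the barrier stand at each level? And what energy separates the two sides of the equation? Here the level is B3LYP-D3(BJ)/def2-SVP in the gas phase, energies are told in electronic energy and a barrier is measured from the separated molecules, save where something else is named. One single point changes the basis set alone: from B3LYP-D3(BJ)/def2-SVP to B3LYP-D3(BJ)/def2-TZVP//B3LYP-D3(BJ)/def2-SVP the barrier, counted from the separated molecules, rises by 4.1 kcal/mol; both barriers are in electronic energy in the gas phase. The other single point changes functional and basis set at once: from B3LYP-D3(BJ)/def2-SVP to M06-2X/6-311+G(d,p)//B3LYP-D3(BJ)/def2-SVP the barrier, counted from the separated molecules, rises by 5.3 kcal/mol; both barriers are in electronic energy in the gas phase. For the ring of six reacting atoms at this saddle point, the barrier in electronic energy above the separated molecules in the gas phase, always with the saddle point and the minima on both sides as optimised at B3LYP-D3(BJ)/def2-SVP, comes to 13.3 kcal/mol at B3LYP-D3(BJ)/def2-SVP, 17.4 kcal/mol at B3LYP-D3(BJ)/def2-TZVP and 18.6 kcal/mol at M06-2X/6-311+G(d,p).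

Now the two ends of the path, the separate reactants `C=CC(=C)OC` and `C=C(C)C=O` on one side and `COC1=CCC[C@@](C)(C=O)C1` on the other. At the level of the optimisation, the calculation assigns the step a reaction energy that comes to -42.0 kcal/mol in electronic energy between the separate, relaxed molecules of the two sides at B3LYP-D3(BJ)/def2-SVP in the gas phase. The single point with the changed basis set yields a reaction energy that comes to -34.2 kcal/mol in electronic energy between the separate, relaxed molecules of the two sides at B3LYP-D3(BJ)/def2-TZVP//B3LYP-D3(BJ)/def2-SVP in the gas phase. The remaining single point yields a reaction energy that comes to -43.6 kcal/mol in electronic energy between the separate, relaxed molecules of the two sides at M06-2X/6-311+G(d,p)//B3LYP-D3(BJ)/def2-SVP in the gas phase.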